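Let us start at the reactant end, with both molecules still whole. One partner is `[H]/[N:8]=[NH+:1]/[CH2-:4]`: a chain of three heavy atoms, C4, N1 and N8, with the formal negative charge on C4 and the formal positive charge on N1. The other partner is `C[CH:7](C)[CH:5]=O`, an aldehyde whose carbonyl carbon C5 is bonded to C7, the carbon that carries two methyl groups. The product is `C[CH:7](C)[CH2:4][NH:1][NH:8][CH:5]=O`.

What has to happen to get there? Compare the drawings. In the product, N8 is bonded to C5, so N8-C5 forms. C7 now sits on C4, so C7-C4 forms. And C7 has left the carbonyl carbon, so C7-C5 breaks. You see the consequence: the chain of three atoms ends up inserted between C7 and C5. The reacting atoms at the transition state form a ring of five: C4, N1, N8, C5 and C7.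

Three questions are open, and you can keep them in mind as we walk. Where on the path does the transition state lie? How high is it? And do the bonds change all at once or one after the other?

Two conventions come before any number. On energies, the level is B3LYP-D3(BJ)/def2-SVP in the gas phase and the energies are given in electronic energy, unless something else is named; a barrier is counted from the complex of the two partners. On the electronic bookkeeping, the charges are IAO charges and the bond orders are of Wiberg's kind, in the IAO basis.

Now look at the three distances that matter, at the beginning of the stretch. The calculation finds that at 1% of the stretch of the path in which the bonds change the electronic energy at B3LYP-D3(BJ)/def2-SVP in the gas phase is 10.1 kcal/mol above the complex of the two partners, with C7-C4 at 3.23 Å (bond order 0.00), N8-C5 at 2.28 Å (0.15), C7-C5 at 1.53 Å (0.96).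

Where is the top? Here the transition state comes at 60% of the stretch of the path in which the bonds change. What do the three bonds look like there? In the computed path, at 60% of the stretch of the path in which the bonds change the electronic energy at B3LYP-D3(BJ)/def2-SVP in the gas phase is 44.4 kcal/mol above the complex of the two partners, with C7-C4 at 2.58 Å (bond order 0.26), N8-C5 at 1.50 Å (0.90), C7-C5 at 2.10 Å (0.47).

So how high is the climb? At the level of the geometry it comes out as a barrier in electronic energy above the complex of the two partners at B3LYP-D3(BJ)/def2-SVP in the gas phase that comes to 44.4 kcal/mol. A single-point energy on the same geometries yields a barrier in electronic energy above the complex of the two partners at ωB97M-V/def2-TZVP//B3LYP-D3(BJ)/def2-SVP in the gas phase that comes to 48.2 kcal/mol.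

Next, the question of sequence. Take the nitrogen end and the bond that has to give way: along the path N8-C5 changes before C7-C5. And the two new bonds against each other? There along the path C7-C4 lags behind N8-C5. You can pin this down with the halfway marks: N8-C5 reaches half of its change at 36% of the stretch of the path in which the bonds change, while C7-C4 reaches half of its change at 71% of that stretch.

Is this one event or several? By the computed bond orders, along the path the bonds change in one stage.

What remains is the product end. Look once again at the same three distances, and ask yourself which atom C7 now belongs to. Close to the end of the stretch, at 99% of the stretch of the path in which the bonds change the electronic energy at B3LYP-D3(BJ)/def2-SVP in the gas phase is 5.3 kcal/mol above the complex of the two partners, with C7-C4 at 1.93 Å (bond order 0.86), N8-C5 at 1.37 Å (1.20), C7-C5 at 2.61 Å (0.03).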